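`CC(=O)c1ccc(/[N:8]=[CH:7]/[O:4][C:5](C)=O)cc1>>CC(=O)c1ccc([N:8]([C:5](C)=O)[CH:7]=[O:4])cc1`

`COC(=O)c1ccc(/[N:8]=[CH:7]/[O:4][C:5](C)=O)cc1>>COC(=O)c1ccc([N:8]([CH:7]=[O:4])[C:5](C)=O)cc1`

One class holds both reactions shown: taken from left to right as drawn, either one is a Mumm rearrangement.

The single change between the two structures is one group on the benzene ring that N8 carries: the 4-acetylphenyl member has an acetyl group on that ring, and the 4-(methoxycarbonyl)phenyl member has a methoxycarbonyl group in the same position. That ring acetyl group is a separate one from the acetyl unit that holds C5. On the left-hand side of each reaction stands a single molecule in which the ring is attached to N8. N8 is doubly bonded to C7, C7 carries one hydrogen and O4, and O4 carries C5, the carbonyl carbon of the acetyl unit. On the right-hand side stands a single molecule too, with N8 as its branching point: N8 bears the ring, the formyl group made up of C7 and O4, and the acetyl unit of C5. In both reactions N8-C5 is a new bond and O4-C5 is lost. C7-N8 drops to a single bond, and C7-O4 rises to a double bond. On the left-hand side the changed group stands further off from the atoms whose bonds change, on the ring carbon para to N8, with the ring between it and N8. On the right-hand side it stands on that same ring carbon, para to N8.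

Right-hand side less left-hand side, taken between the reactant and the product, each at its lowest located minimum: that is either member's reaction energy; only the medium changes; the reaction energies stay electronic and at B3LYP-D3(BJ)/def2-SVP; the structures of reactants and products were optimised once, in the gas phase, and both media use them; reaction energies are ranked with their signs, the more negative being the lower, and not ranked at 1.0 kcal/mol or less apart.

In the gas phase the reaction energy of the 4-acetylphenyl member is -12.4 kcal/mol and that of the 4-(methoxycarbonyl)phenyl member -11.5 kcal/mol, 0.9 kcal/mol from each other: no lower member is named.

The 4-acetylphenyl member's reaction energy in a conductor-like polarizable continuum model of toluene amounts to -13.2 kcal/mol, the 4-(methoxycarbonyl)phenyl member's to -11.7 kcal/mol, so that the 4-acetylphenyl member lies 1.5 kcal/mol lower.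

On paper, the 4-(methoxycarbonyl)phenyl member's reaction forwards and the 4-acetylphenyl member's backwards add up to an exchange, whose energy is the 4-(methoxycarbonyl)phenyl member's reaction energy less the 4-acetylphenyl member's.

The step from the gas phase to the conductor-like model of toluene changes the reaction energy of the 4-acetylphenyl member by -0.8 kcal/mol and that of the 4-(methoxycarbonyl)phenyl member by -0.2 kcal/mol; that takes the difference from +0.9 kcal/mol to +1.5 kcal/mol: a change of 0.6 kcal/mol.

For this class the count runs over 136 pairs, which draw on 109 reactions: by size, reaction energies shift by 0.5 kcal/mol in the median and differences change by 0.3 kcal/mol; eight in ten differences change by no more than 0.6 kcal/mol; a lower member can be named in the gas phase in 96 pairs: in the conductor-like model of toluene the same member is lower in 93, the other in none, and the call is too close in 3; this pair was itself counted.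

For one more pair from the class, take the difference as it stands in the gas phase and use that value in the conductor-like model of toluene: eight pairs out of ten stay within 0.6 kcal/mol; in 93 of the 96 ranked pairs the lower member stays the same; single reaction energies are shifted more, but less than twice as much: 0.5 kcal/mol against 0.3 kcal/mol in the median; the accuracy of the continuum model is not what these counts test.

The rule, applied to this pair, misses by 0.6 kcal/mol, within the 0.6 kcal/mol allowed; no ranking can be given in the gas phase; in the conductor-like model of toluene the 4-acetylphenyl member is the lower.

How often such an estimate holds was counted on some computed cases of the class; for further cases it may hold less often.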